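`Fc1cccc(/[CH:4]=[CH:1]\[CH2:8][N:9]=[N+:7]=[N-:3])c1>>Fc1cccc([C@@H:4]([N:3]=[N+:7]=[N-:9])[CH:1]=[CH2:8])c1`

`CC(C)(C)/[CH:4]=[CH:1]\[CH2:8][N:9]=[N+:7]=[N-:3]>>CC(C)(C)[C@H:4]([CH:1]=[CH2:8])[N:3]=[N+:7]=[N-:9]`

As drawn, from left to right, either reaction is a [3,3]-sigmatropic shift of an allylic azide (Winstein rearrangement).

The one change between the two structures is the group on C4. The 3-fluorophenyl member carries a benzene ring there, joined through one ring carbon, with fluorine on the ring and one ring carbon standing between the point of attachment and the carbon that bears the fluorine. The tert-butyl member carries a carbon with three methyl groups. The rest of the two molecules is the same. Each starts as a three-carbon chain, C8, C1 and C4, with the double bond between C1 and C4. C8 is a methylene carbon that holds the azide through N9, and the azide runs N9, N7, N3, with N3 as its free end. In one step, a new bond N3-C4 forms and N9-C8 breaks. C1-C4 drops to a single bond and C8-C1 rises to a double bond. The changed group sits directly on C4, an atom that gains a bond. In each product the azide is bonded to carbon through N3, and N9 is the free end. C8 is now a terminal methylene, double-bonded to C1, and C4 holds a hydrogen, the changed group, the azide and C1.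

No lower barrier is named where the two lie within 1.0 kcal/mol; for either member a barrier is the height above the reactant at its lowest located minimum; the kind of energy and the medium stay the same throughout: electronic energy, in the gas phase; the energies at both levels rest on the geometries optimised at B3LYP-D3(BJ)/def2-SVP.

At B3LYP-D3(BJ)/def2-SVP, the 3-fluorophenyl member has a barrier of 26.6 kcal/mol and the tert-butyl member one of 24.3 kcal/mol: the tert-butyl member has the lower barrier, by 2.3 kcal/mol.

The 3-fluorophenyl member's barrier stands at 24.1 kcal/mol and the tert-butyl member's at 22.3 kcal/mol at B3LYP-D3(BJ)/def2-TZVP, a gap of 1.8 kcal/mol with the tert-butyl member as the lower.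

The change from B3LYP-D3(BJ)/def2-SVP to B3LYP-D3(BJ)/def2-TZVP moves the 3-fluorophenyl member's barrier by -2.5 kcal/mol and the tert-butyl member's by -2.0 kcal/mol: the gap (the tert-butyl member's barrier less the 3-fluorophenyl member's) goes from -2.3 kcal/mol to -1.8 kcal/mol and so moves by 0.5 kcal/mol.

Taking the counted pairs of the class together, 107 pairs of 83 reactions, a barrier's move has a median size of 2.3 kcal/mol, a gap's move one of 0.4 kcal/mol, and eight of ten gaps move by no more than 0.9 kcal/mol; where the gap is called at B3LYP-D3(BJ)/def2-SVP, in 93 pairs, the order holds at B3LYP-D3(BJ)/def2-TZVP in 87, turns in none and is too close to call in 6; this pair is one of those counted.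

As for a further pair of this class, the gap at B3LYP-D3(BJ)/def2-SVP stands for the gap at B3LYP-D3(BJ)/def2-TZVP, give or take 0.9 kcal/mol in eight cases of ten; a single barrier is another matter: its median move, 2.3 kcal/mol, is at least twice the gap's, 0.4 kcal/mol; none of these numbers says how accurate either level is.

The gap of this pair moves by 0.5 kcal/mol, which lies within the 0.9 kcal/mol that covers eight cases of ten; the pair's order holds: the tert-butyl member has the lower barrier at B3LYP-D3(BJ)/def2-SVP and at B3LYP-D3(BJ)/def2-TZVP.

How often such an estimate holds was counted on some computed cases of the class; for further cases it may hold less often.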